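`CO[CH2:4][C@@H:2](C)[O:7][C:6](C)=[O:1]`

In this ester, the oxygen O7 sits on C2, which also bears a methyl group, and the neighbouring carbon C4 carries a methoxy group and the hydrogen H4: `CO[CH2:4][C@@H:2](C)[O:7][C:6](C)=[O:1]>>CO/[CH:4]=[CH:2]/C.C[C:6](=[O:7])[OH:1]`. The step drawn here, read from left to right, is an ester pyrolysis (syn elimination of an acid from a carboxylic or carbonic ester). Read from the drawing, H4-O1 forms, H4-C4 breaks, C2-O7 breaks, C4-C2 rises to a double bond, O7-C6 rises to a double bond and C6-O1 drops to a single bond. The products are an alkene that keeps the methoxy group on C4 and acetic acid, which carries the former H4 on O1. At the transition state the reacting atoms form a ring of six atoms.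

The forecaster reasoned that H4 would be somewhat more acidic next to the ether oxygen. It thought that the methyl group on C2 should stabilise a developing positive charge there. Both effects were expected to put the barrier below that of a simple alkyl ester. The forecaster judged that the products would lie above the reactant. It thought that conjugation of the methoxy oxygen with the new double bond should help a little.

For the numbers that follow, energies are given in electronic energy at ωB97M-V/def2-TZVP//B3LYP-D3(BJ)/def2-SVP in the gas phase, unless something else is named, and a barrier is counted from the reactant at its lowest located minimum. The calculation places the saddle point at a barrier of 51.7 kcal/mol in electronic energy above the reactant at its lowest located minimum at ωB97M-V/def2-TZVP//B3LYP-D3(BJ)/def2-SVP in the gas phase. The blind forecast of 40.0 kcal/mol for the barrier in electronic energy above the reactant at its lowest located minimum at ωB97M-V/def2-TZVP//B3LYP-D3(BJ)/def2-SVP in the gas phase lies 11.7 kcal/mol under the calculated value.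

Zero-point energy is the vibrational energy that a molecule keeps even in its lowest vibrational state. With that term included, the step has a barrier of 46.9 kcal/mol in electronic energy with zero-point energy above the reactant at its lowest located minimum at ωB97M-V/def2-TZVP//B3LYP-D3(BJ)/def2-SVP in the gas phase. Enthalpy gives a barrier of 46.9 kcal/mol in enthalpy above the reactant at its lowest located minimum at ωB97M-V/def2-TZVP//B3LYP-D3(BJ)/def2-SVP in the gas phase. Free energy comes next, with a barrier of 46.6 kcal/mol in free energy (harmonic, 1 atm) above the reactant at its lowest located minimum at ωB97M-V/def2-TZVP//B3LYP-D3(BJ)/def2-SVP in the gas phase. The treatment of the low modes gives a barrier of 46.8 kcal/mol in free energy (low modes after Grimme, 1 atm) above the reactant at its lowest located minimum at ωB97M-V/def2-TZVP//B3LYP-D3(BJ)/def2-SVP in the gas phase. A change of standard state gives a barrier of 46.6 kcal/mol in free energy (harmonic, 1 M) above the reactant at its lowest located minimum at ωB97M-V/def2-TZVP//B3LYP-D3(BJ)/def2-SVP in the gas phase, and alongside it stands a barrier of 46.8 kcal/mol in free energy (low modes after Grimme, 1 M) above the reactant at its lowest located minimum at ωB97M-V/def2-TZVP//B3LYP-D3(BJ)/def2-SVP in the gas phase.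

The same geometries can be taken to other levels, where the barrier in electronic energy above the reactant at its lowest located minimum in the gas phase, always with the saddle point and the minima on both sides as optimised at B3LYP-D3(BJ)/def2-SVP, comes to 47.5 kcal/mol at B3LYP-D3(BJ)/def2-SVP, 54.5 kcal/mol at M06-2X/def2-TZVP, 48.2 kcal/mol at PBE0-D3(BJ)/def2-TZVP and 51.7 kcal/mol at ωB97M-V/def2-TZVP. Two shifts stand beside these values. Going from B3LYP-D3(BJ)/def2-SVP to M06-2X/def2-TZVP//B3LYP-D3(BJ)/def2-SVP, in electronic energy in the gas phase, raises the barrier, counted from the reactant at its lowest located minimum, by 7.0 kcal/mol. In the second case, going from B3LYP-D3(BJ)/def2-SVP to PBE0-D3(BJ)/def2-TZVP//B3LYP-D3(BJ)/def2-SVP, in electronic energy in the gas phase, moves the barrier, counted from the reactant at its lowest located minimum, by 0.7 kcal/mol, which counts as about the same.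

Solvent models come last. Going from the gas phase to a conductor-like polarizable continuum model of acetonitrile at B3LYP-D3(BJ)/def2-SVP, in electronic energy, moves the barrier, counted from the reactant at its lowest located minimum, by 0.8 kcal/mol, which counts as about the same. The second model of that solvent is close behind in the calculation: going from the gas phase to the SMD (solvation model based on density) continuum model of acetonitrile at B3LYP-D3(BJ)/def2-SVP, in electronic energy, moves the barrier, counted from the reactant at its lowest located minimum, by 0.6 kcal/mol, which counts as about the same. With the second solvent, going from the gas phase to a conductor-like polarizable continuum model of toluene at B3LYP-D3(BJ)/def2-SVP, in electronic energy, moves the barrier, counted from the reactant at its lowest located minimum, by 0.5 kcal/mol, which counts as about the same. Its other model completes the series: going from the gas phase to the SMD (solvation model based on density) continuum model of toluene at B3LYP-D3(BJ)/def2-SVP, in electronic energy, moves the barrier, counted from the reactant at its lowest located minimum, by 0.3 kcal/mol, which counts as about the same.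

The path ends with a reaction energy of 8.4 kcal/mol in electronic energy between the minima at the two ends of the path at ωB97M-V/def2-TZVP//B3LYP-D3(BJ)/def2-SVP in the gas phase. It also carries a reaction energy of 7.4 kcal/mol in electronic energy between the minima at the two ends of the path at B3LYP-D3(BJ)/def2-SVP in the gas phase. The products have a reaction energy of 14.6 kcal/mol in electronic energy between the separate, relaxed molecules of the two sides at ωB97M-V/def2-TZVP//B3LYP-D3(BJ)/def2-SVP in the gas phase. The blind forecast of 10.0 kcal/mol for the reaction energy in electronic energy between the separate, relaxed molecules of the two sides at ωB97M-V/def2-TZVP//B3LYP-D3(BJ)/def2-SVP in the gas phase lies 4.6 kcal/mol under the calculated value.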